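Look at the reaction as drawn, `CCc1cccc(-[c:1]2[n:9][s:7][c:5](=O)[o:6]2)c1>>CCc1cccc([C:1]#[N+:9][S-:7])c1.O=[C:5]=[O:6]`, and begin with what sits on the reacting atoms. What does C1 carry? An aryl group: a benzene ring with an ethyl group meta to the point of attachment. Its two other neighbours are the ring atoms N9 and O6. And what does C5 carry? A carbonyl oxygen, drawn outside the ring, and its two ring neighbours are S7 and O6. N9, S7 and O6 bear no substituent at all: each is bonded only to its two neighbours in the ring. The heterocycle is a five-membered ring, and going round it you meet C1, N9, S7, C5 and O6 in that order.

As drawn, from left to right, this step is a loss of carbon dioxide from a 1,3,4-oxathiazol-2-one to a nitrile sulfide.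

What has to happen to that ring? Two bonds break: C1-O6 breaks, and S7-C5 breaks. Cut the ring at those two places and you hold two fragments. One contains C5, O6 and the carbonyl oxygen. That is carbon dioxide, `O=[C:5]=[O:6]`, with C5 drawn with a double bond to each oxygen, and C5-O6 rises to a double bond. The other fragment contains C1, N9 and S7, with the aryl group still on C1. That is the nitrile sulfide `CCc1cccc([C:1]#[N+:9][S-:7])c1`. You see a triple bond drawn between C1 and N9 there, a formal plus charge on N9 and a formal minus charge on S7, whereas the reactant `CCc1cccc(-c2nsc(=O)o2)c1` is drawn with no formal charges.

Does any new bond form between atoms that were apart? No: every pair of atoms bonded in the products is already bonded in the reactant. S7 stays bonded to N9, the carbonyl oxygen stays on C5, and the ethyl group stays where it is on the benzene ring. The calculation followed the path from the saddle point down to both ends. Now you can ask the real question: how far have C1-O6 and S7-C5 come at the saddle point, and where does this step stand among its like?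

At B3LYP-D3(BJ)/def2-SVP in the gas phase: electronic energies, counted from the minimum at the reactant end of the path; a bond's progress is the share made of its change in Wiberg bond order between the path's two ends. The barrier comes to 33.5 kcal/mol, the reaction energy to +8.4 kcal/mol. The saddle point in numbers: C1-O6 2.05 Å (bond order 0.27) and S7-C5 2.19 Å (bond order 0.53). On the mean the two breaking bonds have come 62% of their way at the saddle point; the 44 steps of its class computed alike show a median of 62%, eight of ten between 61% and 63%: this step lies at that median. Cut in two at their median reaction energy, +8.6 kcal/mol, these steps part so: the less uphill half has its saddle points at a median of 62%, the other half at 62%: in this class the two halves do not part clearly; this step is of the less uphill half. Three classes, computed alike and ordered by their median reaction energies, each with that median and, behind it, the median of how far the bonds have come at its saddle points: a retro-Diels-Alder loss of dinitrogen from the bicyclic adduct of an azine and an alkene, 196 steps: -35.2 kcal/mol, 39%; a Claisen-type [3,3]-sigmatropic rearrangement of an allyl vinyl or allyl aryl ether, sulfide or amine, 2,117 steps: -16.3 kcal/mol, 44%; this step's class, 44 steps: +8.6 kcal/mol, 62%. Over the steps of this step's class the bond in C1-O6's place is the further along at the saddle point in 100 of every 100, the one in S7-C5's place in 0; in 0 the two are level or no call can be made; in this step C1-O6 is the further along. With the geometries unchanged, a better level, ωB97M-V/def2-TZVP, gives this step a barrier of 41.1 kcal/mol. ωB97M-V/def2-TZVP also gives this step a reaction energy of +17.1 kcal/mol, though it may overshoot there. At ωB97M-V/def2-TZVP the median reaction energy for this step's class would be about +18 kcal/mol in place of +8.6 kcal/mol.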